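`[H]/[N:7]=[CH:2]\C.C#[C:4][CH:5](C)[OH:9]`

Six atoms form the ring in which the bonds change: C2, N7, H9, O9, C5 and C4. C2 and N7 come from `[H]/[N:7]=[CH:2]\C`; H9, O9, C5 and C4 come from the alcohol partner. Around this ring C4-C2 forms, H9-N7 forms, C5-C4 breaks and O9-H9 breaks, while C5-O9 rises to a double bond and C2-N7 drops to a single bond. C4 keeps its triple bond to the terminal carbon throughout.

What is changed between the two reactions? One group, on C5. The methyl member starts from `C#[C:4][CH:5](C)[OH:9]` and the hydrogen member from `C#[C:4][CH2:5][OH:9]`. C5 is one of the six ring atoms and loses its bond to C4, so the group sits directly on a reacting atom. C5 and O9 leave as `CC=O` in the methyl member and as `C=O` in the hydrogen member; the second product in both is `C#CC(C)N`.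

How high is the barrier in each member, and what does the group on C5 do to it? Unless something else is named, an energy here is an electronic energy at ωB97M-V/def2-TZVP on geometries from B3LYP-D3(BJ)/def2-SVP in the gas phase, and a barrier is counted from the complex of the two partners. As computed, going from the hydrogen member to the methyl member lowers the barrier in electronic energy above the complex of the two partners at ωB97M-V/def2-TZVP//B3LYP-D3(BJ)/def2-SVP in the gas phase by 1.5 kcal/mol, from 52.1 kcal/mol to 50.6 kcal/mol.

Each transition state is next. The charges are IAO charges and the bond orders are of Wiberg's kind, in the IAO basis, at B3LYP-D3(BJ)/def2-SVP. The bond to ask about is C5-C4, the one that breaks at the carbon bearing the group. How far has it come beside the other three bonds? At the transition state of the methyl member, C5-C4 is less advanced than O9-H9, and C4-C2 is further along than C5-C4 at the transition state of the methyl member. At the transition state of the hydrogen member, C5-C4 is less advanced than O9-H9, and at the transition state of the hydrogen member, C4-C2 is further along than C5-C4.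

How do the two bonds to H9 stand against each other, and against C4-C2, the new bond between the two molecules? At the transition state of the methyl member, O9-H9 and H9-N7 are about equally far along, and at the transition state of the methyl member, H9-N7 is further along than C4-C2. At the transition state of the hydrogen member, O9-H9 and H9-N7 are about equally far along, and at the transition state of the hydrogen member, C4-C2 is less advanced than H9-N7.

What of the ring as a whole? The two members are about the same in the mean share of their change in bond order that the four forming and breaking bonds have made, the charge on C4, the charge on O9, the charge on H9, the charge on N7, the charge on C2 and the synchronicity, all at the transition state. The transition state is central in both members.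

What does C5, the atom with the group, carry at these points? The charge on C5 at the transition state of the methyl member, 0.18 e, is more positive than that at the transition state of the hydrogen member, 0.04 e.

Where does each step end? In the calculation, the reaction energy in electronic energy between the minima at the two ends of the path at ωB97M-V/def2-TZVP//B3LYP-D3(BJ)/def2-SVP in the gas phase for the methyl member, -3.7 kcal/mol, is lower than that for the hydrogen member, 3.3 kcal/mol.

A second pair of barriers closes the comparison. The methyl member has a 43.0 kcal/mol barrier in electronic energy above the complex of the two partners at B3LYP-D3(BJ)/def2-SVP in the gas phase for the methyl member. The hydrogen member has a 44.1 kcal/mol barrier in electronic energy above the complex of the two partners at B3LYP-D3(BJ)/def2-SVP in the gas phase for the hydrogen member.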